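Begin by reading off which groups sit on or next to the reacting atoms in this drawing: `O=[c:8]1[o:5][n:4][c:7](-[c:6]2ccc(Cl)o2)[o:9]1>>O=[C:8]=[O:5].Clc1cc[c:6]([N:4]=[C:7]=[O:9])o1`. As drawn, from left to right, this step is a loss of carbon dioxide from a dioxazolone to an isocyanate (the Lossen type). What is the reactant? It is a five-membered ring built from C8, O5, N4, C7 and O9, with a furan ring hanging from it. C8 lies between the two ring oxygens, O5 and O9, and it also carries a carbonyl oxygen outside the ring. N4 has a single bond to O5 and a double bond to C7, and it bears no hydrogen and no other group. And what sits on C7? Besides N4 and O9, it bears C6, a carbon of the furan ring. C6 and the carbon that carries the chlorine both flank the furan oxygen.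

Now, which bonds change? Inside the five-membered ring, N4-O5 breaks and C8-O9 breaks, and these two losses split the ring into two fragments. The link between the rings, C6-C7, breaks as well, and a new bond, C6-N4, forms. C7-O9 rises to a double bond, and so does O5-C8. What do you hold at the end? You hold two molecules. One is carbon dioxide, `O=[C:8]=[O:5]`, built on C8. The other is the isocyanate `[O:9]=[C:7]=[N:4][c:6]1ccc(Cl)o1`, in which C6 now bears N4, and N4, C7 and O9 make up the new isocyanate group. The chlorine stays on its carbon, and the furan ring stays whole. The geometries come from B3LYP-D3(BJ)/def2-SVP; the barriers, electronic energies in the gas phase, count from the reactant at its lowest located minimum. At B3LYP-D3(BJ)/def2-SVP this step's barrier is 39.9 kcal/mol, at B3LYP-D3(BJ)/def2-TZVP 36.0 kcal/mol: a move by -3.9 kcal/mol. For that change the class's median is -3.9 kcal/mol over 132 steps computed alike; eight of ten lie between -4.5 kcal/mol and -3.1 kcal/mol; this step lies inside that span. What to allow for on a next step of this class computed alike: 0.8 kcal/mol around the barrier at B3LYP-D3(BJ)/def2-SVP with the class's median added, as in eight of ten or more of these steps. For this step too the sum came within the allowance: 36.0 kcal/mol, 0.0 kcal/mol from its barrier at B3LYP-D3(BJ)/def2-TZVP. B3LYP-D3(BJ)/def2-TZVP puts this step's barrier too low: on the same geometries ωB97M-V/def2-TZVP gives 43.3 kcal/mol.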